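In the reaction `CO/C=[C:2](/N)[CH2:4][NH2:8]>>[NH2+:8]=[CH-:4].CO/C=[CH:2]/N`, the reacting carbon C2 is one end of a carbon-carbon double bond and carries an amino group and the methylene carbon C4; the far end of that double bond bears a methoxy group and one hydrogen. C4 bears the amino nitrogen N8 and two hydrogens, one of which is H4. The steps of one class all share one pattern of changing bonds between the same elements; in this step a carbon-hydrogen bond forms, a carbon-carbon bond breaks, a carbon-hydrogen bond breaks and a carbon-nitrogen single bond becomes a double bond; the members are steps that start from one molecule, taken from two public data sets and computed anew. Membership goes by the changing bonds and by which of them share an atom, not by what else the molecule bears; the largest member has 10 non-hydrogen atoms.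

One uncharged molecule enters the step and two species leave it. The hydrogen H4 starts on C4, the neighbour of C2, and ends on C2, which places its shift across the very carbon-carbon bond that is broken. C4-H4 breaks, C2-H4 forms, and C4-C2 breaks in the same step, while C4-N8 rises to a double bond. At the saddle point, three of the four named atoms form a ring and the fourth lies outside it. New in `CO/C=[CH:2]/N` is the former H4 on C2. The other product, `[CH-:4]=[NH2+:8]`, is a separate two-atom fragment: C4 now bears one hydrogen and a formal negative charge, and N8 bears two hydrogens and a formal positive charge. Its two formal charges sit on adjacent atoms, and the fragment is neutral overall.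

On geometries from B3LYP-D3(BJ)/def2-SVP throughout: electronic energies in the gas phase, with barriers from the minimum at the reactant end of the path. This step's barrier reads 77.8 kcal/mol at B3LYP-D3(BJ)/def2-SVP and 84.7 kcal/mol at ωB97M-V/def2-TZVP, a move by +6.9 kcal/mol. Of its class 94 steps are computed alike: for them that move has a median of +5.3 kcal/mol, and eight of ten lie between +0.8 kcal/mol and +9.3 kcal/mol: this step lies inside that span. For a next step computed alike expect the barrier at ωB97M-V/def2-TZVP within 4.5 kcal/mol of its barrier at B3LYP-D3(BJ)/def2-SVP plus the class's median: eight of ten or more of the counted steps lay inside. Taken as it is, this step's barrier at B3LYP-D3(BJ)/def2-SVP misses the one at ωB97M-V/def2-TZVP by 6.9 kcal/mol; with the median added the sum reads 83.1 kcal/mol and misses by 1.6 kcal/mol: within the allowance. This step is one of the 94 steps counted.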